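`COC(=O)[N:1]=[N+:9]=[N-:6].C[CH:5]=[CH2:3]>>COC(=O)[N:1]1[N:9]=[N:6][C@H:5](C)[CH2:3]1`

`COC(=O)[N:1]=[N+:9]=[N-:6].COC(=O)[CH:5]=[CH2:3]>>COC(=O)[N:1]1[N:9]=[N:6][C@@H:5](C(=O)OC)[CH2:3]1`

As drawn, from left to right, either reaction is a 1,3-dipolar cycloaddition of an azide to an alkene.

Both reactions start from one and the same azide, a linear chain of three nitrogen atoms, N1, N9 and N6, with a methoxycarbonyl group on N1, a formal positive charge on N9 and a formal negative charge on N6. Its partner in both is a terminal alkene with the double bond C3-C5, in which C3 is the unsubstituted methylene end. Two bonds form in each reaction: N1-C3 and N6-C5. No connection between atoms is lost in either: C3-C5 drops to a single bond, N1-N9 drops to a single bond, and N9-N6 is drawn double on both sides of the arrow. The one change between the two concerns the group on C5. In the methyl member the alkene is propene, with a methyl group on C5; in the methoxycarbonyl member it is methyl acrylate, with a methoxycarbonyl group on C5. This group sits directly on a reacting atom, the carbon at which N6-C5 forms. Each product is a five-membered ring of N1, N9, N6, C5 and C3. In it, N1 still bears its methoxycarbonyl group, C3 is a ring methylene, and C5 bears one hydrogen and the varied group. The product of the methoxycarbonyl member holds two methoxycarbonyl groups, one on N1 and one on C5.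

Which barrier is the lower is said only for gaps over 1.0 kcal/mol; the zero of both barriers is the separated molecules; the geometries come from B3LYP-D3(BJ)/def2-SVP for both kinds of energy, the harmonic frequencies from the same level; all barriers here come from one level, B3LYP-D3(BJ)/def2-SVP, in the gas phase; zero-point-corrected means that the zero-point energy of the harmonic vibrations is added to the electronic energy.

The methyl member's barrier stands at 13.9 kcal/mol and the methoxycarbonyl member's at 11.0 kcal/mol in electronic energy, a gap of 2.9 kcal/mol with the methoxycarbonyl member as the lower.

In the zero-point-corrected energy the barrier is 15.1 kcal/mol for the methyl member and 12.0 kcal/mol for the methoxycarbonyl member; the gap is 3.1 kcal/mol, and the lower barrier is the methoxycarbonyl member's.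

From electronic energy to the zero-point-corrected energy the methyl member's barrier moves by +1.2 kcal/mol and the methoxycarbonyl member's by +1.0 kcal/mol; the methoxycarbonyl member's barrier less the methyl member's makes a gap of -2.9 kcal/mol before the change and of -3.1 kcal/mol after, a move of 0.2 kcal/mol.

Among 837 counted pairs that 758 reactions of the class form, a gap moves by 0.1 kcal/mol in the median where a barrier moves by 1.2 kcal/mol (sizes alone), and by 0.2 kcal/mol or less in eight pairs of ten; of the 487 pairs with a called gap in electronic energy the order is the same in the zero-point-corrected energy for 466, the other way round for none and too close to call for 21; this pair is among those counted.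

Where a further pair of the class comes in, carry the gap over from electronic energy to the zero-point-corrected energy unchanged and allow 0.2 kcal/mol, which covers eight cases of ten; a single barrier is another matter: its median move, 1.2 kcal/mol, is at least twice the gap's, 0.1 kcal/mol; what is counted is what the change of the kind of energy does to a pair's gap, not the error of the harmonic treatment.

Worked on this pair: a move of 0.2 kcal/mol, within the allowance of 0.2 kcal/mol; and the order stands: the lower barrier is the methoxycarbonyl member's in electronic energy and in the zero-point-corrected energy.

How often such an estimate holds was counted on some computed cases of the class; for further cases it may hold less often.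

Outside that comparison, on the same geometries, the more reliable ωB97M-V/def2-TZVP gives electronic barriers of 21.1 kcal/mol for the methyl member and 17.8 kcal/mol for the methoxycarbonyl member.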